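`CO/[C:5]([CH:3]=[CH2:2])=[CH:4]\COC/[CH:9]=[CH:1]/C(F)(F)F`

The forecaster thought of the methoxy group on C5 the moment the structures came up. Let me put the step in front of you, so that you can read it along with me: `CO/[C:5]([CH:3]=[CH2:2])=[CH:4]\COC/[CH:9]=[CH:1]/C(F)(F)F>>CO[C:5]1=[CH:3][CH2:2][C@H:1](C(F)(F)F)[C@H:9]2COC[C@H:4]12`. As drawn, from left to right, this step is an intramolecular Diels-Alder reaction.

Read the labels with me. What is the diene? It runs from C2 through C3 and C5 to C4, and the methoxy group stands on C5. What does it meet? It meets the double bond between C9 and C1, with the trifluoromethyl group on C1. How are the two parts tied? A chain of one methylene, one oxygen and one more methylene links C4 to C9. Which bonds are new? Two bonds form, C2-C1 and C4-C9. As drawn, C3-C5 rises to a double bond, while C2-C3, C5-C4 and C1-C9 each drop to a single bond. The product holds a six-membered ring of carbons fused to a five-membered ring containing the oxygen. On this path the two rings meet with a trans fusion.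

Now back to the forecaster. What did it make of that methoxy group? The forecaster reasoned that the methoxy group would turn C4 into the most nucleophilic end of the diene. It reasoned that the trifluoromethyl group would draw density from the alkene and make C9 the most electrophilic site. The forecaster expected that pairing to favour early, strong bonding between C4 and C9. It thought the tether would push the same way by holding those two atoms close. The C2-C1 bond should lag well behind. So the forecaster expected a tight C4-C9 distance and a clearly wider C2-C1 distance at the transition state.

And the barrier? The forecaster thought this diene and this alkene should react fairly readily. It reasoned that the tether would spare most of the cost of bringing the two ends together. It reasoned that a trans fusion on so short a tether would cost energy. It also expected the methoxy group to twist somewhat out of conjugation. The forecaster concluded with a single figure for the barrier from these opposing pulls. The forecaster concluded that the transition state would be central, since both ends would be partly bonded.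

Now open the calculation. How far apart are C4 and C9 at the saddle point? The optimised structure has C4-C9 measuring 2.16 Å at the transition state. The forecast of 2.12 Å for C4-C9 came out 0.04 Å too short, which counts as a hit. And C2 and C1? Here the structure has C2-C1 measuring 2.42 Å. The forecast of 2.50 Å for C2-C1 came out 0.08 Å too long, which counts as a hit. To give you a scale, set beside these C4-C9 measuring 1.53 Å at the product end of the path and C2-C1 measuring 1.55 Å.

Now for bond orders. The charges are IAO charges and the bond orders are of Wiberg's kind, in the IAO basis, at B3LYP-D3(BJ)/def2-SVP. How far have the bonds come? The forming pair shows a C4-C9 bond order of 0.36 at the transition state and a C2-C1 bond order of 0.28. In the diene you read a C3-C5 bond order of 1.28, a C2-C3 bond order of 1.58 and a C5-C4 bond order of 1.39. On the alkene side stands a C1-C9 bond order of 1.49. C4-C9 stands at 37% of its change in bond order, and C2-C1 stands at 28% of its change in bond order. The two forming bonds have made 32% of their change in bond order on average. The blind forecast that the transition state would be central does not hold: the transition state is early. How many stages does the path have? Along the path the bonds change in one stage.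

Now the energy. Barriers are counted from the minimum at the reactant end of the path; unless something else is named they are given in electronic energy, in the gas phase, at ωB97M-V/def2-TZVP//B3LYP-D3(BJ)/def2-SVP. Between the two ends of the path, the calculation gives a -46.7 kcal/mol reaction energy in electronic energy between the minima at the two ends of the path at ωB97M-V/def2-TZVP//B3LYP-D3(BJ)/def2-SVP in the gas phase. Does the surrounding medium matter for the climb? Going from the gas phase to the SMD (solvation model based on density) continuum model of acetonitrile at B3LYP-D3(BJ)/def2-SVP, in electronic energy, moves the barrier, counted from the reactant at its lowest located minimum, by 0.7 kcal/mol, which counts as about the same. Going from the gas phase to the SMD (solvation model based on density) continuum model of toluene at B3LYP-D3(BJ)/def2-SVP, in electronic energy, moves the barrier, counted from the reactant at its lowest located minimum, by 0.0 kcal/mol, which counts as about the same. And how high is the climb from one method to the next? In the calculation, the barrier in electronic energy above the minimum at the reactant end of the path in the gas phase, always with the saddle point and the minima on both sides as optimised at B3LYP-D3(BJ)/def2-SVP, comes to 15.0 kcal/mol at B3LYP-D3(BJ)/def2-SVP, 15.5 kcal/mol at B3LYP-D3(BJ)/6-31G(d), 17.5 kcal/mol at M06-2X/6-31G(d), 20.8 kcal/mol at ωB97X-D/def2-TZVP and 19.7 kcal/mol at ωB97M-V/def2-TZVP. The blind forecast of 23.0 kcal/mol for the barrier in electronic energy above the minimum at the reactant end of the path at ωB97M-V/def2-TZVP//B3LYP-D3(BJ)/def2-SVP in the gas phase came out 3.3 kcal/mol too high.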